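Question: how does `[H]/N=C\CC=O` break apart into `C=C=N` and `C=O`, in what sequence do its bonds change, and how high is the barrier?

Start with the drawn structure, `[H]/N=[CH:4]\[CH2:6][CH:3]=O`. C4 is the imine carbon: it is doubly bonded to nitrogen, carries the hydrogen H4 and is joined to the methylene carbon C6. C6 is joined on its other side to C3, the aldehyde carbon with its doubly bonded oxygen and its own hydrogen. In the products C3 has left with its oxygen and with the former H4, while C4 and C6 stay behind with the nitrogen as a cumulated pair of double bonds. So C4-H4 breaks, C3-H4 forms and C6-C3 breaks, and C6-C4 rises to a double bond. The reacting atoms H4, C4, C6 and C3 close a ring of four atoms at the transition state.

What would one expect from this alone? The forecaster reasoned that a hydrogen shift across so small a ring would be costly, since the hydrogen would have to bridge two carbons set at an awkward angle with poor overlap. It thought that the only help would come from the aldehyde oxygen making C3 willing to accept a hydride and from the nitrogen next to C4. The forecaster argued that the bonds given up should outweigh the bonds won, so the products should lie above the reactant and the transition state should be late. The forecaster expected C4-H4 to stretch first and C3-H4 to develop behind it. It expected C6-C3 to give way only once the hydrogen had been delivered, so that the path would run in two stages, a hydrogen transfer and then a separate scission of the carbon chain.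

Now the computed path, from the reactant end onward. Two conventions apply: energies are given in electronic energy at B3LYP-D3(BJ)/def2-SVP in the gas phase, unless something else is named, and a barrier is counted from the minimum at the reactant end of the path; and by bond order is meant the Wiberg bond order in the IAO basis.

Look at the start of the stretch for the distance between H4 and C3 and for the state of the two old bonds: 5% into the stretch of the path in which the bonds change, the electronic energy at B3LYP-D3(BJ)/def2-SVP in the gas phase stands at 29.5 kcal/mol above the minimum at the reactant end of the path; C3-H4 is 1.87 Å long (bond order 0.04), C4-H4 is 1.12 Å long (0.86), C6-C3 is 1.59 Å long (0.91).

The next thing to ask is where the top of the path lies. In the calculation the transition state lies at 43% of the stretch of the path in which the bonds change. Regarding its position, the blind forecast that the transition state would be late does not hold: judged by how far the bond changes have come, the transition state is central.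

Just past the top, look at where H4 now sits and at what is left of the link between C6 and C3: 51% into the stretch of the path in which the bonds change, the electronic energy at B3LYP-D3(BJ)/def2-SVP in the gas phase stands at 76.2 kcal/mol above the minimum at the reactant end of the path; C3-H4 is 1.18 Å long (bond order 0.78), C4-H4 is 1.92 Å long (0.07), C6-C3 is 1.74 Å long (0.61).

How are the three changes ordered? For the two bonds to hydrogen, the blind forecast that C4-H4 would change before C3-H4 along the path does not hold: along the path C4-H4 and C3-H4 change together. As for the carbon chain, along the path C3-H4 changes before C6-C3, and along the path C4-H4 changes before C6-C3. The blind forecast that the path would run in two stages does not hold: the path has a single stage.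

There remains the height of the climb. The path's own level yields a barrier in electronic energy above the minimum at the reactant end of the path at B3LYP-D3(BJ)/def2-SVP in the gas phase that comes to 78.7 kcal/mol. A single-point energy on the same geometries gives a barrier in electronic energy above the minimum at the reactant end of the path at ωB97M-V/def2-TZVP//B3LYP-D3(BJ)/def2-SVP in the gas phase that comes to 82.4 kcal/mol. On the height, the blind forecast of 70.0 kcal/mol for the barrier in electronic energy above the minimum at the reactant end of the path at B3LYP-D3(BJ)/def2-SVP in the gas phase lies 8.7 kcal/mol under the calculated value.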